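In the step `[N-:4]=[N+:2]=[O:1].C[C:6]#[C:5]c1cccc(F)c1>>C[c:6]1[n:4][n:2][o:1][c:5]1-c1cccc(F)c1`, what changes at the reacting atoms, what barrier does the calculation give, and where does this step stand among its like?

O1-C5 and N4-C6 have to be made, and no bond has to be broken outright: O1-N2, N2-N4 and C5-C6 stay in the product as ring bonds. As drawn, from left to right, this step is a 1,3-dipolar cycloaddition of nitrous oxide to an alkyne. Nitrous oxide, `[N-:4]=[N+:2]=[O:1]`, is a chain of three atoms: N2 in the middle with the formal positive charge, N4 at one end with the formal negative charge, O1 at the other end. The alkyne `C[C:6]#[C:5]c1cccc(F)c1` has its triple bond between C5 and C6; C6 carries a methyl group, and C5 carries a phenyl ring with a fluorine meta to the alkyne. Neither alkyne carbon bears a hydrogen. The two ends of the chain add across the triple bond, O1 to the aryl-bearing C5 and N4 to the methyl-bearing C6. The product `C[c:6]1[n:4][n:2][o:1][c:5]1-c1cccc(F)c1` has a new five-membered ring, with no formal charges; C5 now bears O1 and the aryl ring, C6 bears N4 and the methyl group.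

Counted from the separated molecules: electronic energies, gas phase, geometries from B3LYP-D3(BJ)/def2-SVP throughout. The barrier of this step: 33.7 kcal/mol at M06-2X/def2-TZVP; 30.3 kcal/mol at ωB97M-V/def2-TZVP; the move, -3.4 kcal/mol. The median move among 119 steps of its class computed alike is -3.2 kcal/mol; eight of ten of those steps lie between -3.5 kcal/mol and -3.0 kcal/mol: this step lies inside that span. On a next step computed alike the M06-2X/def2-TZVP barrier and the class's median together estimate the barrier that ωB97M-V/def2-TZVP would give, allowance 0.3 kcal/mol: eight of ten or more of the steps counted came within the allowance. On this step itself the barrier at M06-2X/def2-TZVP lies 3.4 kcal/mol from the one at ωB97M-V/def2-TZVP; the median added brings it to 30.5 kcal/mol, 0.2 kcal/mol away: within the allowance. This step belongs to the 119 steps counted.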